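`CC[C:3]1=[C:4](OC)[CH2:2][O:5][C:7](=O)[CH2:8]1>>CC[C:3]([C:4](OC)=[CH2:2])=[CH2:8].O=[C:7]=[O:5]`

`CO[C:4]1=[C:3](F)[CH2:8][C:7](=O)[O:5][CH2:2]1>>CO[C:4]([C:3](F)=[CH2:8])=[CH2:2].O=[C:7]=[O:5]`

As drawn, from left to right, either reaction is a retro-hetero-Diels-Alder loss of carbon dioxide from a 3,6-dihydro-2-pyranone to a diene.

The single change between the two structures sits on C3: the ethyl member has an ethyl group there, and the fluoro member has a fluorine atom. The rest of the drawing is shared, and each label marks the same atom in both. Each reactant is a six-membered ring of five carbons and one oxygen, a cyclic ester with one carbon-carbon double bond. Going round the ring, C3 is double-bonded to C4, C4 carries a methoxy group and is joined to the methylene carbon C2, C2 to the ring oxygen O5, O5 to the carbonyl carbon C7, C7 to the methylene carbon C8, and C8 to C3. Two bonds break: C8-C7 and C2-O5. No new bond joins atoms that were apart. C8-C3 rises to a double bond, C4-C2 rises to a double bond, and C3-C4 drops to a single bond. O5-C7 also rises to a double bond. The changed group stands next to C8, the atom that loses its bond to C7. C7 and its two oxygens leave as carbon dioxide. The four carbons C2, C4, C3 and C8 remain as an open-chain diene with methylene ends at C2 and C8.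

Both levels are asked on one set of geometries, optimised at B3LYP-D3(BJ)/def2-SVP; at 1.0 kcal/mol or less a gap counts as too close to call; all barriers here are electronic energies in the gas phase; for either member a barrier is the height above the reactant at its lowest located minimum. At B3LYP-D3(BJ)/def2-SVP the barrier is 36.4 kcal/mol for the ethyl member and 39.8 kcal/mol for the fluoro member; between the two lies a gap of 3.4 kcal/mol, the ethyl member being the lower. The ethyl member's barrier stands at 34.1 kcal/mol and the fluoro member's at 36.1 kcal/mol at B3LYP-D3(BJ)/def2-TZVP; the gap is 2.0 kcal/mol, and the lower barrier is the ethyl member's. From B3LYP-D3(BJ)/def2-SVP to B3LYP-D3(BJ)/def2-TZVP the ethyl member's barrier moves by -2.3 kcal/mol and the fluoro member's by -3.7 kcal/mol; the gap, the fluoro member's barrier less the ethyl member's, goes from +3.4 kcal/mol to +2.0 kcal/mol: a move of 1.4 kcal/mol. Across 387 counted pairs of 306 reactions in this class, a gap moves by 0.4 kcal/mol in the median where a barrier moves by 3.0 kcal/mol (sizes alone), and by 0.8 kcal/mol or less in eight pairs of ten; where the gap is called at B3LYP-D3(BJ)/def2-SVP, in 267 pairs, the order holds at B3LYP-D3(BJ)/def2-TZVP in 244, turns in none and is too close to call in 23; this pair is one of those counted. With a further pair of the class in view, what the gap is at B3LYP-D3(BJ)/def2-SVP serves as the estimate at B3LYP-D3(BJ)/def2-TZVP, and 0.8 kcal/mol is what eight of ten keep within; a barrier by itself moves by 3.0 kcal/mol in the median, at least twice as far as a gap (0.4 kcal/mol); the 0.8 kcal/mol comes from the spread of the gaps' moves and holds nothing of the error of either level. This pair's own move of the gap, 1.4 kcal/mol, lies beyond the 0.8 kcal/mol of eight in ten; the ethyl member has the lower barrier at B3LYP-D3(BJ)/def2-SVP and at B3LYP-D3(BJ)/def2-TZVP alike: the order holds.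

How often such an estimate holds was counted on some computed cases of the class; for further cases it may hold less often.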